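Start from the drawing and ask which groups sit at the reacting atoms: `C/[N:3]=[C:2](\C)C[O:8][C:7]#N>>C[N:3]([C:7]#N)[C@:2]1(C)C[O:8]1`. A carbon-nitrogen bond forms, a carbon-oxygen bond forms, a carbon-oxygen bond breaks and a carbon-nitrogen double bond becomes a single bond: this step and the other members of its class, steps that start from one molecule, taken from a public data set and computed anew, share this pattern of bonds. The sorting looks at the changing bonds and at which of them share an atom, at nothing beyond in the molecule; the members hold up to 9 non-hydrogen atoms.

What do you have on the left? One open-chain molecule with no formal charge, an imine that also holds a cyanate ester. N3 bears a methyl group and is double-bonded to C2. C2 bears a second methyl group and a methylene carbon, and that methylene carbon bears O8. O8 is bound to C7, the carbon of the cyano group. Which bonds change? N3-C7 forms and C2-O8 forms, while O8-C7 breaks and C2-N3 drops to a single bond. And how are the reacting atoms arranged at the saddle point? N3, C2, O8 and C7 form a ring of four atoms there. What is new on the right? You now have an epoxide: C2, O8 and the methylene carbon make up a ring of three atoms. C2 now bears O8 and N3 and is drawn with a defined configuration. N3 is now the nitrogen of a cyanamide, with C7 as its new neighbour.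

Barriers from the minimum at the reactant end of the path, in electronic energy, in the gas phase, on geometries optimised at B3LYP-D3(BJ)/def2-SVP. The barrier of this step: 51.9 kcal/mol at M06-2X/def2-TZVP; 48.2 kcal/mol at ωB97M-V/def2-TZVP; the move, -3.7 kcal/mol. The 74 steps of its class computed alike show -2.6 kcal/mol in the median for that change, eight of ten between -3.7 kcal/mol and -1.8 kcal/mol: this step lies at the lower edge of that span. The barrier at M06-2X/def2-TZVP with the class's median added came within 1.1 kcal/mol of the barrier at ωB97M-V/def2-TZVP in eight of ten or more of these steps: allow for as much on a next step of the class. Left as it stands, this step's 51.9 kcal/mol at M06-2X/def2-TZVP lies 3.7 kcal/mol from its barrier at ωB97M-V/def2-TZVP; with the median added the sum reads 49.3 kcal/mol and misses by 1.1 kcal/mol: within the allowance. This step is one of the 74 steps counted.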